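`C[S:3][O:6][C@@H:8](C=O)[C:1]#[CH:4]`

Start with what is on the page. C8 carries four things: a hydrogen, an aldehyde group, the alkyne carbon C1 and the oxygen O6. O6 links on to S3, and S3 holds a methyl group. C1 is triple-bonded to C4, the terminal alkyne carbon, which bears one hydrogen. The reaction as drawn is `C[S:3][O:6][C@@H:8](C=O)[C:1]#[CH:4]>>C[S@:3]([CH:4]=[C:1]=[CH:8]C=O)=[O:6]`. The step drawn here, read from left to right, is a [2,3]-sigmatropic rearrangement of a propargylic sulfenate to an allenyl sulfoxide.

Reading the two sides against each other, C4-S3 forms and C8-O6 breaks. S3 starts out bonded to O6 and the methyl carbon; on the right it also holds C4. The right-hand side shows C4, C1 and C8 in a row of cumulated double bonds, with the aldehyde group still on C8 and the methyl group still on S3. C1-C8 gains double-bond character, and so does O6-S3.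

From the structures one would expect S3, O6, C8, C1 and C4 to shift as one cyclic array. The forecaster reasoned that both bond changes should belong to a single transition state, so the path would run in one stage. It argued that large, polarizable sulfur should reach the alkyne end soon and that the push from its lone pair should drive O6 off. It expected C4-S3 to change before C8-O6. The forecaster reasoned that this rearrangement should go readily. It judged that the transition state would be central.

Now follow the atoms along the path. Unless something else is named, barriers are counted from the minimum at the reactant end of the path and given in electronic energy, in the gas phase, at B3LYP-D3(BJ)/def2-SVP. Bond orders are Wiberg bond orders in the IAO basis. Keep an eye on C4-S3 and C8-O6: 24% of the way along the stretch of the path in which the bonds change, the electronic energy at B3LYP-D3(BJ)/def2-SVP in the gas phase lies 14.8 kcal/mol above the minimum at the reactant end of the path; C4-S3 measures 2.73 Å (bond order 0.14), C8-O6 measures 1.77 Å (0.61).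

Where does the transition state lie? The transition state comes at 33% of the stretch of the path in which the bonds change. The blind forecast that the transition state would be central does not hold: judged by how far the bond changes have come, the transition state is early.

What does it cost to cross that point? The calculation puts it at a barrier of 20.8 kcal/mol in electronic energy above the minimum at the reactant end of the path at ωB97M-V/def2-TZVP//B3LYP-D3(BJ)/def2-SVP in the gas phase. Beside it stands a barrier of 15.8 kcal/mol in electronic energy above the minimum at the reactant end of the path at B3LYP-D3(BJ)/def2-SVP in the gas phase. The blind forecast of 18.0 kcal/mol for the barrier in electronic energy above the minimum at the reactant end of the path at B3LYP-D3(BJ)/def2-SVP in the gas phase proved 2.2 kcal/mol too high.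

Do C4-S3 and C8-O6 change together or one after the other? The blind forecast that C4-S3 would change before C8-O6 along the path does not hold: along the path C8-O6 changes before C4-S3. C8-O6 reaches half of its change at 32% of the stretch of the path in which the bonds change, and C4-S3 reaches half of its change at 52% of that stretch. At the transition state, C8-O6 is further along than C4-S3 at the transition state. The blind forecast that the path would run in one stage holds: along the path the bonds change in one stage.

Take C4-S3 and C8-O6 once more: 98% of the way along the stretch of the path in which the bonds change, the electronic energy at B3LYP-D3(BJ)/def2-SVP in the gas phase lies 2.7 kcal/mol above the minimum at the reactant end of the path; C4-S3 measures 1.92 Å (bond order 0.72), C8-O6 measures 2.69 Å (0.05). The point at 98% of that stretch is not the path's end: its energy stands 3.6 kcal/mol above the minimum at the product end of the path. Overall the calculation gives a reaction energy of -0.9 kcal/mol in electronic energy between the minima at the two ends of the path at B3LYP-D3(BJ)/def2-SVP in the gas phase. Oxidised sulfur needs a larger basis than def2-SVP. On the same geometries the more reliable ωB97M-V/def2-TZVP gives this step a reaction energy of -8.7 kcal/mol.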